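`[H]/N=[CH:3]\[NH:9][CH:4](C)N`

On seeing the structures, the forecaster thought of a fragmentation in which one hydrogen shifts inside a small ring. The forecaster reasoned that a hydrogen handed over within so tight a ring would have poor orbital overlap, and that this should make the step costly. It reasoned further that the substituents would help. The amino group on C4 was expected to share its lone pair with a carbon that would be giving up a hydride-like hydrogen, and the methyl group was expected to add some donation of its own. The forecaster argued that C3 should be a willing receiver of such a hydrogen, and that the imine nitrogen beside it could take up the incoming electron density. The forecaster concluded that both effects should bring the barrier below what an unassisted shift of this kind would demand. As to geometry, the forecaster pictured the hydrogen roughly between the two carbons, and it reasoned that the cleavage of the carbon-nitrogen link would be fairly advanced. The forecaster judged that the transition state as a whole should be central.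

What the drawn structures themselves show can be stated plainly. The reactant is `[H]/N=[CH:3]\[NH:9][CH:4](C)N`. In it C4 carries H4, a methyl group, an amino group and N9, and N9 is bonded to C3, the carbon of the imine unit. The products are `[H]/[N:9]=[C:4](/C)N` and `N=[CH2:3]`. Between the two sides C3-H4 forms, C4-H4 breaks and N9-C3 breaks, while C4-N9 rises to a double bond. The four atoms C4, H4, C3 and N9 make up the ring of the transition state.

The geometry comes first. The calculation gives C3-H4 at 1.26 Å and C4-H4 at 1.79 Å and N9-C3 at 1.51 Å at the transition state. For the electronic side of the same picture a convention is needed: by bond order is meant the Wiberg bond order in the IAO basis, by charge the IAO charge, at B3LYP-D3(BJ)/def2-SVP on the data set's geometries. On the two bonds to the migrating hydrogen, the calculation gives a C3-H4 bond order of 0.64 at the transition state and a C4-H4 bond order of 0.20. On the two bonds at N9, it gives an N9-C3 bond order of 0.87 and a C4-N9 bond order of 1.15. As shares of each bond's change: C3-H4 has made 68% of its change in bond order, C4-H4 has made 78% of its change in bond order, and N9-C3 has made 26% of its change in bond order. Set against the carbon-nitrogen link, at the transition state, C3-H4 is further along than N9-C3, and C4-H4 is further along than N9-C3 at the transition state. For the three bonds as a group, the three forming and breaking bonds have made 57% of their change in bond order on average at the transition state. The charges that the calculation gives for the ring atoms include 0.00 e on H4 and 0.26 e on C4, beside -0.40 e on N9.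

The energies need their convention as well: what follows is electronic energy at B3LYP-D3/TZVP in the gas phase wherever nothing else is named, with each barrier counted from the reactant as the data set optimised it on its own. The energies are the RGD1 data set's own, at B3LYP-D3/TZVP; the set assigned the saddle point to this reaction with a trained classifier and reports no path followed from it at a DFT level; bond orders and charges are ours, at B3LYP-D3(BJ)/def2-SVP on the data set's geometries. For the forward direction the calculation gives a 77.6 kcal/mol barrier in electronic energy at B3LYP-D3/TZVP in the gas phase (above the reactant as the data set optimised it on its own). For the balance of the two sides it gives an 18.6 kcal/mol reaction energy in electronic energy at B3LYP-D3/TZVP in the gas phase (between the molecules of the two sides, each as the data set optimised it on its own). The way back has a 59.0 kcal/mol reverse barrier in electronic energy at B3LYP-D3/TZVP in the gas phase (above the separate products, each as the data set optimised it on its own).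

The verdicts can now be taken item by item. On the barrier: the blind forecast of 39.0 kcal/mol for the barrier in electronic energy at B3LYP-D3/TZVP in the gas phase (above the reactant as the data set optimised it on its own) was 38.6 kcal/mol too low. On the new bond to hydrogen: the blind forecast of 1.40 Å for C3-H4 at the transition state was 0.14 Å too long, which counts as a hit. On the carbon-nitrogen link: the forecast of 2.00 Å for N9-C3 was 0.49 Å too long. On the character of the saddle point: the blind forecast that the transition state would be central holds: this is a central transition state.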